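Which bonds have to be made and broken, and between which atoms, in `C[N:5]([SiH3:6])[C:3](OC1CC1)=[O:2]>>C/[N:5]=[C:3](\OC1CC1)[O:2][SiH3:6]`?

The step drawn here, read from left to right, is a 1,3-shift of a silyl group from nitrogen to oxygen.

Si6-O2 is the new bond on the product side, and Si6-N5 is the bond that is gone.

What is the molecule on the left? It is a carbamate. N5 carries a methyl group, the silyl group with its silicon Si6 and three hydrogens, and the carbonyl carbon C3. Besides its double bond to O2, C3 has a single bond to an oxygen that bears a cyclopropyl ring.

What is the molecule on the right? It is a neutral imine-type isomer, in which N5 keeps its methyl group and has no silicon partner. N5-C3 rises to a double bond. C3-O2 drops to a single bond, and O2 now carries the silyl group.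

Only the level of the energy changes: the geometries are those of B3LYP-D3(BJ)/def2-SVP; a reaction energy is the difference between the reactant and the product, each at its lowest located minimum; the energies are electronic, in the gas phase.

For this step the calculation gives a reaction energy of 11.8 kcal/mol at B3LYP/def2-SVP and of 12.9 kcal/mol at B3LYP-D3(BJ)/def2-SVP; that is a shift of +1.1 kcal/mol.

Among the 198 steps counted for this class, the shift has its median at +1.9 kcal/mol; +1.0 kcal/mol to +3.6 kcal/mol holds eight of ten; this step, one of those counted, lies inside that span.

For a further step of this class, the reaction energy at B3LYP-D3(BJ)/def2-SVP is estimated as the one at B3LYP/def2-SVP plus 1.9 kcal/mol; the margin is 1.7 kcal/mol, as far as that span reaches from the median; what the margin covers is the shift's spread among the counted steps, not the error of either level.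

On this step: 11.8 kcal/mol plus 1.9 kcal/mol gives 13.7 kcal/mol, where B3LYP-D3(BJ)/def2-SVP gives 12.9 kcal/mol, 0.8 kcal/mol away, inside the margin.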